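`FC(F)[N+:5](=[CH2:9])[CH-:1][C:8]1=[C:3]([CH3:10])CCCC1`

Question: which molecule do the making of H10-C9 and the breaking of H10-C10 give from the one on the left of `FC(F)[N+:5](=[CH2:9])[CH-:1][C:8]1=[C:3]([CH3:10])CCCC1>>FC(F)[N:5]([CH3:9])/[CH:1]=[C:8]1/CCCC[C:3]1=[CH2:10]`?

The step drawn here, read from left to right, is a [1,6] shift of hydrogen from a methyl group, cis to the dipole on the far carbon of the vinyl group, to the methylene end of a vinyl azomethine ylide, giving an N-methyl-1-aminodiene.

Answer: H10 leaves C10, the methyl carbon on ring atom C3, and ends on C9, the methylene carbon double-bonded to N5. C10 has three hydrogens on the left and two on the right; C9 has two on the left and three on the right. The left side is a neutral molecule that carries two formal charges, plus on N5 and minus on C1, and C1 holds one hydrogen. N5 also bears a difluoromethyl group. The ring is six-membered, and C3 and C8 are neighbours in it, joined on the left by the ring double bond. In the drawing, N5-C9 drops to a single bond and C3-C8 drops to a single bond, while C10-C3 rises to a double bond and C8-C1 rises to a double bond. The right side is a neutral molecule with no formal charges: N5 is an uncharged nitrogen carrying the new methyl group, C1 is a vinyl carbon, and the diene has its two double bonds on adjacent ring carbons, each of them exocyclic.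

Everything here is at B3LYP-D3(BJ)/def2-SVP in the gas phase, the geometries and harmonic frequencies too; a reaction energy here is the product side's energy less the reactant side's, taken between the reactant and the product, each at its lowest located minimum; throughout this class one molecule becomes another. A correction of +1.5 kcal/mol leads from this step's reaction energy of -30.4 kcal/mol in electronic energy to -28.9 kcal/mol with zero-point energy. The correction is a change in zero-point energy, the energy that every vibration keeps even at absolute zero: no molecule is gained or lost here, so the correction reflects stiffer or softer vibrations, not more or fewer of them. Class aside, over 17,607 computed steps in which one molecule becomes another, none larger than 26 non-hydrogen atoms, the median correction is 0.0 kcal/mol, four in five from -0.9 kcal/mol to +1.9 kcal/mol; so the rule by the count of molecules reads, for a step of no known class: its electronic reaction energy unchanged, with 1.9 kcal/mol as the margin. Among 127 counted steps of this class the median correction is +1.0 kcal/mol; +0.6 kcal/mol to +1.6 kcal/mol holds four in five; this step lies inside that range. With the class known, add 1.0 kcal/mol to a further step's electronic reaction energy to get the one with zero-point energy, with a margin of 0.6 kcal/mol, that range's farthest reach from its median, which covers at least four in five of the counted steps; such a margin covers the correction alone and says nothing of how accurate either reaction energy is; a class whose margin is over half of its median (0.6 kcal/mol on 1.0 kcal/mol) settles the correction's sign in four cases of five and leaves its size between +0.6 kcal/mol and +1.6 kcal/mol: the sign carries over, the amount does not. On this step the rule by the count of molecules adds nothing: -30.4 kcal/mol against -28.9 kcal/mol computed, 1.5 kcal/mol apart, inside the count's margin of 1.9 kcal/mol. Worked with the class's median, -30.4 kcal/mol plus 1.0 kcal/mol comes to -29.4 kcal/mol, which lies 0.5 kcal/mol from the computed -28.9 kcal/mol, inside the class's margin of 0.6 kcal/mol; here the class's rule comes nearer.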